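`[CH:4]#[N+:9][O-:7].CO[C:5]1=[CH:8]CCCC1=O>>CO[C@:5]12C(=O)CCC[C@H:8]1[CH:4]=[N:9][O:7]2`

`[CH:4]#[N+:9][O-:7].C[C:5]1=[CH:8]CCCC1=O>>C[C@@:5]12C(=O)CCC[C@@H:8]1[CH:4]=[N:9][O:7]2`

Read from left to right, both reactions drawn here are of one class: each is a 1,3-dipolar cycloaddition of a nitrile oxide to an alkene.

The same nitrile oxide reacts in the methoxy member and in the methyl member: C4 carries one hydrogen and is triply bonded to N9, which bears a formal positive charge, and N9 is bonded to O7, which bears a formal negative charge. The partner in each member is a six-membered carbon ring holding a ketone and one ring double bond, C8-C5; C5 is bonded directly to the ketone carbon, and C8 carries one hydrogen. Two bonds form in each reaction, C4-C8 and O7-C5, and no bond breaks as drawn. The C8-C5 double bond drops to a single bond, and the C4-N9 triple bond drops to a double bond. One group differs between the two reactions: C5 bears a methoxy group in the methoxy member and a methyl group in the methyl member. That group sits on a reacting atom, one that gains a bond. Each product has a five-membered ring of C4, N9, O7, C5 and C8, fused to the six-membered ring through the bond between C5 and C8. The ketone is drawn unchanged, and C5 now carries O7, C8, the ketone carbon and the varied group.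

The two barriers have the same kind of zero: the separated molecules; no lower barrier is named where the two lie within 1.0 kcal/mol; one set of geometries, from B3LYP-D3(BJ)/def2-SVP, serves both levels; the barriers are given in electronic energy, in the gas phase.

At B3LYP/def2-SVP, the methoxy member has a barrier of 12.7 kcal/mol and the methyl member one of 16.4 kcal/mol: the methoxy member has the lower barrier, by 3.7 kcal/mol.

The barriers at B3LYP-D3(BJ)/def2-SVP are 5.3 kcal/mol for the methoxy member and 9.1 kcal/mol for the methyl member, a gap of 3.8 kcal/mol with the methoxy member as the lower.

Between B3LYP/def2-SVP and B3LYP-D3(BJ)/def2-SVP the two barriers move by -7.4 kcal/mol (the methoxy member) and -7.3 kcal/mol (the methyl member); the gap between the two, counted as the methyl member's barrier less the methoxy member's, changes from +3.7 kcal/mol to +3.8 kcal/mol, by 0.1 kcal/mol.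

Across 847 counted pairs of 938 reactions in this class, a barrier's move has a median size of 7.7 kcal/mol, a gap's move one of 0.5 kcal/mol, and eight of ten gaps move by no more than 1.1 kcal/mol; of the 450 pairs with a called gap at B3LYP/def2-SVP the order is the same at B3LYP-D3(BJ)/def2-SVP for 380, the other way round for 8 and too close to call for 62; this pair is among those counted.

For a further pair of this class, the gap at B3LYP-D3(BJ)/def2-SVP is usually found within 1.1 kcal/mol of the gap at B3LYP/def2-SVP; a barrier by itself moves by 7.7 kcal/mol in the median, at least twice as far as a gap (0.5 kcal/mol); what is counted is what the change of level does to a pair's gap, not the error of either level.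

This pair's gap moves by 0.1 kcal/mol, within the allowance of 1.1 kcal/mol; the pair's order holds: the methoxy member has the lower barrier at B3LYP/def2-SVP and at B3LYP-D3(BJ)/def2-SVP.

How often such an estimate holds was counted on some computed cases of the class; for further cases it may hold less often.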